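How high is the barrier of this step, and what margin do I keep for a further step of its class?

Start with the bonds that have to be made and broken in `C[N+:8](C)([C@H:2](C=O)[CH:1]=[CH2:9])[O-:6]>>C[N:8](C)[O:6][CH2:9]/[CH:1]=[CH:2]\C=O`: C9-O6 forms and C2-N8 breaks. As drawn, from left to right, this step is a [2,3]-Meisenheimer rearrangement of an allylic amine oxide. The reactant is an overall neutral molecule with two formal charges: N8 carries the positive one and bears two methyl groups, O6 and C2, and O6 carries the negative one. C2 is a stereocentre, and besides N8 it bears one hydrogen, an aldehyde group and the vinyl group made up of C1 and the terminal methylene C9. The chain O6, N8, C2, C1, C9 links the two atoms of the new bond. In the same step C1-C2 rises to a double bond and C9-C1 drops to a single bond. In the product O6 bears N8 and C9, N8 is an uncharged nitrogen, and the new double bond is drawn with C9 and the aldehyde carbon on the same side.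

Measured from the reactant at its lowest located minimum, the two barriers share one level, B3LYP-D3(BJ)/def2-SVP, which also gave geometries and harmonic frequencies; the gas counts as ideal, 1 atm, 298.15 K; in this class one molecule passes through the saddle point. A Gibbs free energy of activation adds to the electronic barrier the changes in zero-point energy, thermal enthalpy and, times minus the temperature, entropy. This step's barrier: 5.8 kcal/mol in electronic energy, 5.4 kcal/mol in free energy; the correction is -0.4 kcal/mol. The corrections of 91 counted steps of the class have a median of -1.2 kcal/mol; four fifths lie from -2.1 kcal/mol to -0.3 kcal/mol; the step told here lies inside that range. An estimate for a further step of the class: its electronic barrier with 1.2 kcal/mol taken off, give or take 0.9 kcal/mol; at least four counted steps in five bear that out. For this step the median correction gives 4.6 kcal/mol, the computed barrier 5.4 kcal/mol: a gap of 0.8 kcal/mol, inside the margin. With the geometries unchanged, a better level, ωB97M-V/def2-TZVP, gives this step an electronic barrier of 14.4 kcal/mol.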